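`C1CC1[C:4]#[N+:5][O-:2].CN(C)[C:1]#[C:8]C`

Five atoms, C4, N5, O2, C8 and C1, form the ring of the reacting atoms at the saddle point of this step: `C1CC1[C:4]#[N+:5][O-:2].CN(C)[C:1]#[C:8]C>>CN(C)[c:1]1[c:4](C2CC2)[n:5][o:2][c:8]1C`.

As drawn, from left to right, this step is a 1,3-dipolar cycloaddition of a nitrile oxide to an alkyne.

What can be read off the structures? In the first molecule, C4 carries the cyclopropyl group and is drawn with a triple bond to N5, which bears the plus charge, while O2 on N5 bears the minus charge. In the second molecule, C1 carries the dimethylamino group, C8 carries the methyl group, and a triple bond joins the two. On the right, C1, C4, N5, O2 and C8 stand in a five-membered ring, each group still on its own carbon, and the formal charges are gone. Two new bonds close that ring: C4-C1 forms and O2-C8 forms.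

Where do the structures of the path come from? The saddle point and the minima on both sides were optimised at B3LYP-D3(BJ)/def2-SVP, and each further level here is a single point on those structures. Two questions stay open: how high is the barrier at this starting level, and what number does each further level give?

Unless the sentence names something else, read every energy as electronic energy at B3LYP-D3(BJ)/def2-SVP in the gas phase and every barrier as measured from the complex of the two partners. For the saddle point, the calculation arrives at a 23.3 kcal/mol barrier above the complex of the two partners, in electronic energy at B3LYP-D3(BJ)/def2-SVP in the gas phase. The whole path carries a reaction energy that comes to -73.4 kcal/mol between the minima at the two ends of the path, in electronic energy at B3LYP-D3(BJ)/def2-SVP in the gas phase.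

The next level, B3LYP-D3(BJ)/def2-TZVP, keeps the functional of the starting level and has another basis set. What stands there? This single point yields a 24.2 kcal/mol barrier above the complex of the two partners, in electronic energy at B3LYP-D3(BJ)/def2-TZVP//B3LYP-D3(BJ)/def2-SVP in the gas phase. For the two ends of the path it yields a reaction energy that comes to -69.0 kcal/mol between the minima at the two ends of the path, in electronic energy at B3LYP-D3(BJ)/def2-TZVP//B3LYP-D3(BJ)/def2-SVP in the gas phase. Going from B3LYP-D3(BJ)/def2-SVP to B3LYP-D3(BJ)/def2-TZVP//B3LYP-D3(BJ)/def2-SVP, in electronic energy in the gas phase, moves the barrier, counted from the complex of the two partners, by 0.9 kcal/mol: the two values count as about the same.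

Now the basis set stays and the functional changes, at PBE0-D3(BJ)/def2-TZVP. What are the two numbers here? The saddle point lies at a 24.3 kcal/mol barrier above the complex of the two partners, in electronic energy at PBE0-D3(BJ)/def2-TZVP//B3LYP-D3(BJ)/def2-SVP in the gas phase. The path as a whole has a reaction energy that comes to -78.3 kcal/mol between the minima at the two ends of the path, in electronic energy at PBE0-D3(BJ)/def2-TZVP//B3LYP-D3(BJ)/def2-SVP in the gas phase.

A third functional enters with ωB97X-D/def2-SVP, which shares its basis set with the starting level. What does this single point give? Its result for the saddle point is a 27.3 kcal/mol barrier above the complex of the two partners, in electronic energy at ωB97X-D/def2-SVP//B3LYP-D3(BJ)/def2-SVP in the gas phase. Its result for the whole path is a reaction energy that comes to -80.5 kcal/mol between the minima at the two ends of the path, in electronic energy at ωB97X-D/def2-SVP//B3LYP-D3(BJ)/def2-SVP in the gas phase. Going from B3LYP-D3(BJ)/def2-SVP to ωB97X-D/def2-SVP//B3LYP-D3(BJ)/def2-SVP, in electronic energy in the gas phase, raises the barrier, counted from the complex of the two partners, by 4.0 kcal/mol.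

One basis set remains for this third functional, at ωB97X-D/6-311+G(d,p). What stands at this level? The calculation places the saddle point at a 27.4 kcal/mol barrier above the complex of the two partners, in electronic energy at ωB97X-D/6-311+G(d,p)//B3LYP-D3(BJ)/def2-SVP in the gas phase. Over the whole path it has a reaction energy that comes to -76.6 kcal/mol between the minima at the two ends of the path, in electronic energy at ωB97X-D/6-311+G(d,p)//B3LYP-D3(BJ)/def2-SVP in the gas phase. Going from B3LYP-D3(BJ)/def2-SVP to ωB97X-D/6-311+G(d,p)//B3LYP-D3(BJ)/def2-SVP, in electronic energy in the gas phase, raises the barrier, counted from the complex of the two partners, by 4.1 kcal/mol.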